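Question: for the step `C[C:8](=[C:6]=O)[C:4](C)(N)[NH:3]C>>C/[C:8]([C:6](=O)[NH:3]C)=[C:4](/C)N`, what did a forecast made from the structures alone say about the barrier, the two changing bond lengths and the position of the transition state, and what does the calculation give for each item?

The forecaster thought at once of an amine adding to a ketene within one molecule. It reasoned that C6 would be the electrophilic centre and that N3 would act as the nucleophile toward it. The forecaster judged that this addition, taken alone, should be easy. For the loss of N3 from C4 it reasoned that the primary amino group on C4 could support that carbon with its lone pair. The forecaster pictured C8 as supplying the electrons that would give C8-C4 its double-bond character. The two halves of the step were expected to help one another. Against this the forecaster thought that closing a small ring and bending the ketene out of line would cost energy, so it expected a barrier of middling height. The forecaster reasoned that a reactive ketene and a stable conjugated product should place the transition state early. N3-C6 was therefore expected to be long and only partly made there, and N3-C4 was expected to be stretched but not far from its normal length.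

The drawn structures give the frame for all of this. The reactant is `C[NH:3][C:4](C)(N)[C:8](C)=[C:6]=O`. In it C4 carries a methyl group, a primary amino group, the methylamino nitrogen N3 and the carbon C8. C8 carries a methyl group and is doubly bonded to C6, and C6 is doubly bonded to oxygen. The product is `C[NH:3][C:6](=O)/[C:8](C)=[C:4](\C)N`. Between the two pictures N3-C4 breaks and N3-C6 forms. C8-C4 rises to a double bond, and C6-C8 drops to a single bond. The reacting atoms N3, C4, C8 and C6 make up a ring of four atoms at the saddle point.

Geometry comes next. The calculation places N3-C4 at 1.97 Å and N3-C6 at 1.54 Å at the transition state. For the electronic side of the same picture, the bond orders are of Wiberg's kind, in the IAO basis and the charges are IAO charges, at B3LYP-D3(BJ)/def2-SVP on the data set's geometries. The calculation gives an N3-C4 bond order of 0.45 at the transition state and an N3-C6 bond order of 0.80. On the shares of change: N3-C4 has made 54% of its change in bond order, and N3-C6 has made 66% of its change in bond order. For the pair as a whole, on average the two forming and breaking bonds stand at 60% of their change in bond order. The two carbon-carbon bonds of the ring show a C8-C4 bond order of 1.05 and a C6-C8 bond order of 1.42. The charges come out as -0.30 e on N3, 0.34 e on C6 and 0.28 e on C4.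

Now the question of height. As a convention, energies are given in electronic energy at B3LYP-D3/TZVP in the gas phase, unless something else is named, and a barrier is counted from the reactant as the data set optimised it on its own. The RGD1 data set gives the energies, at B3LYP-D3/TZVP; ours, on the set's geometries, are the bond orders and charges, at B3LYP-D3(BJ)/def2-SVP; the set assigned the saddle point to this reaction with a trained classifier, and it reports no path followed from it at a DFT level. The data set lists this step in the opposite direction: the side told here as the reactant is the one that it lists as the product, and the barrier told here is counted from the data set's own energies of the saddle point and of that side. For the climb the calculation gives a barrier of 14.1 kcal/mol in electronic energy at B3LYP-D3/TZVP in the gas phase (above the reactant as the data set optimised it on its own). Between the two sides it gives a -29.3 kcal/mol reaction energy in electronic energy at B3LYP-D3/TZVP in the gas phase (between the molecules of the two sides, each as the data set optimised it on its own). For the way back it gives a reverse barrier in electronic energy at B3LYP-D3/TZVP in the gas phase (above the product as the data set optimised it on its own) that comes to 43.4 kcal/mol.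

The verdicts are taken item by item. On the barrier: the blind forecast of 23.0 kcal/mol for the barrier in electronic energy at B3LYP-D3/TZVP in the gas phase (above the reactant as the data set optimised it on its own) lies 8.9 kcal/mol over the calculated value. On the breaking bond: the blind forecast of 1.85 Å for N3-C4 at the transition state is 0.12 Å shorter than the calculated value and counts as a hit. On the forming bond: the forecast of 1.95 Å for N3-C6 is 0.41 Å longer than the calculated value. On the position of the transition state: the blind forecast that the transition state would be early does not hold: the transition state is late.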